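Which bonds have to be made here, and which give up a double bond? Read them off the labels in this reaction: `FC(F)(F)[C:4]([CH:6]=[CH2:2])=[CH2:7].c1cc(C[CH:8]=[O:3])co1>>FC(F)(F)[C:4]1=[CH:6][CH2:2][O:3][C@H:8](Cc2ccoc2)[CH2:7]1`. C7-C8 forms, tying the methylene end of the diene to the carbonyl carbon. C2-O3 forms too, tying the other end of the diene to the carbonyl oxygen. C7-C4 drops to a single bond. C6-C2 drops to a single bond. C8-O3 drops to a single bond. C4-C6 rises to a double bond. What do you get? A product with a six-membered ring made of C4, C6, C2, O3, C8 and C7, the trifluoromethyl group on C4 and the furan ring hanging from C8 through its methylene link.

The step drawn here, read from left to right, is a hetero-Diels-Alder reaction of a diene with a heterodienophile.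

Where does the geometry of the saddle point come from? It was optimised at B3LYP-D3(BJ)/def2-SVP, as were the minima on both sides. The transition state is exo, and its reacting atoms form a ring of six atoms. Every other level here is a single point on those structures. That leaves you two open questions. How high is the barrier at each level? And how far apart do the levels put it?

Start from the geometry's own level. Unless something else is named, barriers are counted from the separated molecules and given in electronic energy, in the gas phase, at B3LYP-D3(BJ)/def2-SVP. For this step the calculation gives a barrier of 18.5 kcal/mol at B3LYP-D3(BJ)/def2-SVP in the gas phase, in electronic energy, above the separated molecules. Next comes a level with the same functional and another basis set, and there you find a barrier of 17.4 kcal/mol at B3LYP-D3(BJ)/6-31G(d)//B3LYP-D3(BJ)/def2-SVP in the gas phase, in electronic energy, above the separated molecules. And the third level? It comes out with a barrier of 21.9 kcal/mol at ωB97X-D/def2-SVP//B3LYP-D3(BJ)/def2-SVP in the gas phase, in electronic energy, above the separated molecules.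

What about the far end of the path, from the two separate partners to the ring? The geometry's own level yields a -31.0 kcal/mol reaction energy at B3LYP-D3(BJ)/def2-SVP in the gas phase, in electronic energy, between the separate, relaxed molecules of the two sides. The level with the other basis set yields a -30.9 kcal/mol reaction energy at B3LYP-D3(BJ)/6-31G(d)//B3LYP-D3(BJ)/def2-SVP in the gas phase, in electronic energy, between the separate, relaxed molecules of the two sides. The third level yields a -36.8 kcal/mol reaction energy at ωB97X-D/def2-SVP//B3LYP-D3(BJ)/def2-SVP in the gas phase, in electronic energy, between the separate, relaxed molecules of the two sides.

Now set each barrier against the geometry's own level, in the same order. In electronic energy in the gas phase, the change from B3LYP-D3(BJ)/def2-SVP to B3LYP-D3(BJ)/6-31G(d)//B3LYP-D3(BJ)/def2-SVP lowers the barrier, counted from the separated molecules, by 1.1 kcal/mol. For the third level, in electronic energy in the gas phase, the change from B3LYP-D3(BJ)/def2-SVP to ωB97X-D/def2-SVP//B3LYP-D3(BJ)/def2-SVP raises the barrier, counted from the separated molecules, by 3.4 kcal/mol.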